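Which of the two moving hydrogens stands nearer its new oxygen at the saddle point? The step as drawn is `C(F)(F)(F)CO[C@@]([O-:7])([C@H]1CN(CCN1)CCCCc1nnn[nH]1)[NH+:1]1CCCC1.c1ccc[c:9]([nH:10]1)=[O:3]>>n1nc(CCCCN2C[C@H]([C@@]([N:1]3CCCC3)(OCC(F)(F)F)[OH:7])NCC2)[nH]n1.[n:10]1[c:9]([OH:3])cccc1`. The step is a proton relay via 2-pyridone that turns a zwitterionic tetrahedral adduct into the neutral form.

On the left, one carbon of the substrate carries O7, N1, a trifluoroethoxy group and a carbon of a piperazine ring, and one nitrogen of that ring bears a butyl chain ending in a tetrazole. N1 belongs to a pyrrolidine ring and carries H1 and a formal positive charge, and O7 carries a formal negative charge. In the pyridone, N10 carries H10, and the neighbouring C9 carries O3 through a drawn double bond. On the right, the former H10 is bonded to O7 and the former H1 to O3, and neither N1 nor O7 bears a formal charge. Two bonds form, O7-H10 and H1-O3, and two break, N1-H1 and N10-H10. O3-C9 drops to a single bond. The pyridone thus loses one hydrogen and gains another.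

Three questions are open. Does the pyridone give up H10 and take up H1 to a matching degree at the saddle point? What happens to its carbon-oxygen bond there? And what is the barrier?

What lengths do the two breaking bonds have in the reactants? Optimisation gives N1-H1 measuring 1.05 Å at the reactant end of the path and N10-H10 at 1.05 Å at the reactant end. For the two forming bonds, the counterparts are O7-H10 at 0.99 Å at the path's product end and H1-O3 at 1.00 Å at the product end of the path. Now the saddle point itself. O7-H10 in the transition state, 1.15 Å, is shorter than H1-O3, 1.43 Å. N1-H1 at the transition state, 1.12 Å, is shorter than N10-H10, 1.35 Å.

Throughout, Wiberg bond orders were computed with GFN2-xTB. Which of the two new bonds has come further by this measure, and how much of the two old bonds remains? The forming bonds show an O7-H10 bond order of 0.51 at the saddle and an H1-O3 bond order of 0.23. The breaking bonds show an N1-H1 bond order of 0.65 and an N10-H10 bond order of 0.36. O3-C9, drawn double in the pyridone, shows an O3-C9 bond order of 1.36.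

Next comes the energy: barriers count from the minimum on the reactant side, in gas-phase free energy (298 K, 1 atm, Grimme's treatment of low modes), if nothing else is said; at the start of the path the molecules form a single complex. Both geometries and energies were taken from OrbMol v2, which is a neural network potential. The calculation gives the step a barrier of 2.4 kcal/mol. And where do the products lie? The step comes with a -0.3 kcal/mol reaction energy from start to end of the path, the products lying together as one complex. The path was followed from a single initial conformer. The potential was trained to match ωB97M-V/def2-TZVPD. The energy of the saddle point was lowered by three tenths of a kcal/mol, a shift fitted to DFT on related steps.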